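Start with the drawing: `COC(=O)[CH:1]=[N+:4]=[N-:8].CC(=O)OCC[C:3]#[CH:7]>>COC(=O)[C@@H:1]1[N:4]=[N:8][C:3](CCOC(C)=O)=[CH:7]1`. On the diazo side, C1 carries a methyl ester group and one hydrogen, and it is bonded to N4, which is bonded to the end nitrogen N8. On the alkyne, C7 is the terminal carbon with its hydrogen, while C3 carries a two-carbon chain ending in an acetate group. Two bonds have to form, C1-C7 and N8-C3, and they close a five-membered ring of C1, N4, N8, C3 and C7. In that ring C1-N4 drops to a single bond, and C7-C3 stands as a double bond.

As drawn, from left to right, this step is a 1,3-dipolar cycloaddition of a diazo compound to an alkyne.

How hard should this be? The forecaster judged that an alkyne with only an alkyl substituent was a modest partner. It reasoned that the ester-stabilized diazo compound was a moderately deactivated dipole. From that pair it guessed a figure for the barrier. The forecaster reasoned that the loss of the high-energy diazo linkage would make the step run downhill, and it guessed a figure for that as well.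

Now for the numbers. What follows is electronic energy at ωB97M-V/def2-TZVP on geometries from B3LYP-D3(BJ)/def2-SVP in the gas phase, with each barrier counted from the separated molecules, wherever nothing else is named. The climb from the two separate starting materials comes out as a barrier that comes to 18.2 kcal/mol in electronic energy above the separated molecules at ωB97M-V/def2-TZVP//B3LYP-D3(BJ)/def2-SVP in the gas phase. As for that climb, the blind forecast of 22.0 kcal/mol for the barrier in electronic energy above the separated molecules at ωB97M-V/def2-TZVP//B3LYP-D3(BJ)/def2-SVP in the gas phase came out 3.8 kcal/mol too high. The saddle point has the reacting atoms in a ring of five atoms, and it is s-trans: the carbonyl oxygen on C1 lies on the side of its bond to C1 away from the double bond C1-N4.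

The two partners also offer a second place to start counting, the complex they form. From there the calculation has a barrier that comes to 24.2 kcal/mol in electronic energy above the complex of the two partners at ωB97M-V/def2-TZVP//B3LYP-D3(BJ)/def2-SVP in the gas phase. Counted from the complex of the two partners the barrier in electronic energy at B3LYP-D3(BJ)/def2-SVP in the gas phase is 9.9 kcal/mol higher than counted from the separated molecules. The depth of the complex is no sharp number here: in a double-zeta basis close partners borrow each other's basis functions, and that lowers both the complex and the transition state by a few kcal/mol against the separated molecules.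

Next, keep the geometries and change the method used for the energy. On the geometries optimised at B3LYP-D3(BJ)/def2-SVP, the saddle point's and those of the minima on both sides, the barrier in electronic energy above the separated molecules in the gas phase comes to 11.6 kcal/mol at B3LYP-D3(BJ)/def2-SVP, 21.1 kcal/mol at B3LYP/6-31G(d), 15.6 kcal/mol at M06-2X/6-31G(d), 20.9 kcal/mol at M06-2X/def2-TZVP and 18.2 kcal/mol at ωB97M-V/def2-TZVP. Three shifts can be read against the starting method. With B3LYP-D3(BJ)/def2-SVP as the reference, B3LYP/6-31G(d)//B3LYP-D3(BJ)/def2-SVP gives a barrier, counted from the separated molecules, that is 9.5 kcal/mol higher, in electronic energy in the gas phase. Likewise, with B3LYP-D3(BJ)/def2-SVP as the reference, M06-2X/6-31G(d)//B3LYP-D3(BJ)/def2-SVP gives a barrier, counted from the separated molecules, that is 4.0 kcal/mol higher, in electronic energy in the gas phase. In the same way, with B3LYP-D3(BJ)/def2-SVP as the reference, M06-2X/def2-TZVP//B3LYP-D3(BJ)/def2-SVP gives a barrier, counted from the separated molecules, that is 9.3 kcal/mol higher, in electronic energy in the gas phase.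

Continuum solvent comes last, with two models for each of two solvents. The barrier, counted from the separated molecules, rises by 2.8 kcal/mol on the way from the gas phase into a conductor-like polarizable continuum model of acetonitrile, at B3LYP-D3(BJ)/def2-SVP, in electronic energy, and the barrier, counted from the separated molecules, rises by 1.9 kcal/mol on the way from the gas phase into the SMD (solvation model based on density) continuum model of acetonitrile, at B3LYP-D3(BJ)/def2-SVP, in electronic energy. Turning to the second solvent, the barrier, counted from the separated molecules, rises by 1.6 kcal/mol on the way from the gas phase into a conductor-like polarizable continuum model of toluene, at B3LYP-D3(BJ)/def2-SVP, in electronic energy, and the barrier, counted from the separated molecules, rises by 1.2 kcal/mol on the way from the gas phase into the SMD (solvation model based on density) continuum model of toluene, at B3LYP-D3(BJ)/def2-SVP, in electronic energy.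

That leaves the product. The step shows a -39.4 kcal/mol reaction energy in electronic energy between the minima at the two ends of the path at B3LYP-D3(BJ)/def2-SVP in the gas phase. The path ends on a -43.9 kcal/mol reaction energy in electronic energy between the minima at the two ends of the path at ωB97M-V/def2-TZVP//B3LYP-D3(BJ)/def2-SVP in the gas phase. The two sides show a -49.9 kcal/mol reaction energy in electronic energy between the separate, relaxed molecules of the two sides at ωB97M-V/def2-TZVP//B3LYP-D3(BJ)/def2-SVP in the gas phase. The blind forecast of -42.0 kcal/mol for the reaction energy in electronic energy between the separate, relaxed molecules of the two sides at ωB97M-V/def2-TZVP//B3LYP-D3(BJ)/def2-SVP in the gas phase came out 7.9 kcal/mol too high.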